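Which bonds change in the step `CC(C)[N:5]=[N+:3]=[N-:2].C[C:1]#[C:8]Br>>CC(C)[n:5]1[n:3][n:2][c:8](Br)[c:1]1C`, between which atoms, and how does its barrier stand among the steps of its class?

The step drawn here, read from left to right, is a 1,3-dipolar cycloaddition of an azide to an alkyne.

Two bonds have to be made, N5-C1 and N2-C8, and nothing has to be broken. Three bonds that already exist stay in place at a reduced order as they become aromatic: N5-N3 and N3-N2 in the azide and C1-C8 in the alkyne.

The azide `CC(C)[N:5]=[N+:3]=[N-:2]` is a chain of three nitrogens, N5, N3 and N2. N5 carries the isopropyl group, a secondary carbon with two methyl groups, and is drawn with a double bond to N3. N3 bears a formal positive charge and is drawn with a second double bond, to N2. N2, the terminal atom, bears a formal negative charge and has no substituent.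

The alkyne `C[C:1]#[C:8]Br` is built around the triple bond C1-C8, and its two ends differ: C1 bears a methyl group, C8 a bromine atom. Neither alkyne carbon has a hydrogen.

The drawing fixes which ends meet. N5, the substituted end of the azide, goes to C1, the carbon with the methyl group. N2, the bare end, goes to C8, the carbon with the bromine. N3 gains no bond to carbon and stays in the middle of the nitrogen chain.

The new bonds N5-C1 and N2-C8 close a five-membered ring of three nitrogens and two carbons, `C[c:1]1[c:8](Br)[n:2][n:3][n:5]1C(C)C`, free of formal charges, in which N5 bears the isopropyl group, C1 the methyl group and C8 the bromine.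

Geometries from B3LYP-D3(BJ)/def2-SVP; on them electronic energies in the gas phase, barriers from the separated molecules.

+5.1 kcal/mol: by so much this step's barrier moves from B3LYP-D3(BJ)/def2-SVP, 16.0 kcal/mol, to ωB97M-V/def2-TZVP, 21.1 kcal/mol.

For that change the class's median is +5.8 kcal/mol over 125 steps computed alike; eight of ten lie between +5.1 kcal/mol and +6.7 kcal/mol; this step lies at the lower edge of that span.

In eight of ten or more of these steps the class's median, added to the barrier at B3LYP-D3(BJ)/def2-SVP, gave the barrier at ωB97M-V/def2-TZVP to within 0.9 kcal/mol: on a next step of the class computed alike allow for that much.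

Held against this step: the sum, 21.8 kcal/mol, lies 0.7 kcal/mol from the barrier at ωB97M-V/def2-TZVP, 21.1 kcal/mol: inside the allowance.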